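`C=CC[N+:5](=[CH2:1])[O-:7].C[C:9]#[C:4]Br`

Two bonds have to be made: C1-C9 forms and O7-C4 forms. Nothing is marked as breaking. I start from `C=CC[N+:5](=[CH2:1])[O-:7]` and `C[C:9]#[C:4]Br`. In the first molecule C1 is a methylene carbon, double-bonded to N5. N5 carries the formal positive charge and the allyl group. O7 carries the formal negative charge. In the second molecule C9 bears the methyl group and C4 bears the bromine.

I pair the ends. The methylene carbon goes to the methyl-bearing carbon. The oxygen goes to the bromine-bearing carbon. As drawn, C1-N5 drops to a single bond. The triple bond C9-C4 is drawn as a double bond in `C=CC[N:5]1[CH2:1][C:9](C)=[C:4](Br)[O:7]1`. At the saddle point the reacting atoms C1, N5, O7, C4 and C9 form a ring of five atoms.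

Now I need an energy, and an energy needs a convention. I fix it once: barriers are counted from the separated molecules; unless something else is named they are given in electronic energy, in the gas phase, at B3LYP-D3(BJ)/def2-SVP. The saddle point and the minima on both sides were optimised at B3LYP-D3(BJ)/def2-SVP. Every other level is a single point on those structures.

What is open? How high is the barrier at the geometry's own level? What does each of the other levels do to it? What does the dispersion term contribute?

I take the shifts before the barriers. I begin with the same level stripped of its dispersion term: at B3LYP-D3(BJ)/def2-SVP, in electronic energy, the D3(BJ) dispersion term lowers the barrier, counted from the separated molecules, by 8.3 kcal/mol. Next, the two levels with the other basis set. For one of them, set against B3LYP-D3(BJ)/def2-SVP, ωB97M-V/def2-TZVP//B3LYP-D3(BJ)/def2-SVP raises the barrier, counted from the separated molecules, by 4.7 kcal/mol, both in electronic energy in the gas phase. For the other, set against B3LYP-D3(BJ)/def2-SVP, ωB97X-D/def2-TZVP//B3LYP-D3(BJ)/def2-SVP raises the barrier, counted from the separated molecules, by 6.9 kcal/mol, both in electronic energy in the gas phase.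

Then the barriers themselves. For this saddle point, the barrier in electronic energy above the separated molecules in the gas phase, always with the saddle point and the minima on both sides as optimised at B3LYP-D3(BJ)/def2-SVP, comes to 9.5 kcal/mol at B3LYP-D3(BJ)/def2-SVP, 17.8 kcal/mol at B3LYP/def2-SVP, 14.2 kcal/mol at ωB97M-V/def2-TZVP and 16.4 kcal/mol at ωB97X-D/def2-TZVP.

The reaction energies get their own turn. How much energy lies between the two sides? At the geometry's own level I find a -53.0 kcal/mol reaction energy in electronic energy between the separate, relaxed molecules of the two sides at B3LYP-D3(BJ)/def2-SVP in the gas phase. With the dispersion term left out, the calculation gives a -44.7 kcal/mol reaction energy in electronic energy between the separate, relaxed molecules of the two sides at B3LYP/def2-SVP//B3LYP-D3(BJ)/def2-SVP in the gas phase. Next comes a -54.3 kcal/mol reaction energy in electronic energy between the separate, relaxed molecules of the two sides at ωB97M-V/def2-TZVP//B3LYP-D3(BJ)/def2-SVP in the gas phase. The list closes with a -51.3 kcal/mol reaction energy in electronic energy between the separate, relaxed molecules of the two sides at ωB97X-D/def2-TZVP//B3LYP-D3(BJ)/def2-SVP in the gas phase.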